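We start with what the drawings give us. The chloro diene is `C[C:4](=[CH2:1])[C:6](Cl)=[CH2:3]`, the methoxy diene is `CO[C:6]([C:4](C)=[CH2:1])=[CH2:3]`, and both meet the same aldehyde, `FC(F)[CH:2]=[O:5]`. Each diene has a methyl group on C4, next to the methylene end C1, and the group we vary sits on C6, next to the methylene end C3. On the aldehyde, C2 carries the difluoromethyl group and is doubly bonded to O5. For the chloro member the reaction as drawn is `C[C:4](=[CH2:1])[C:6](Cl)=[CH2:3].FC(F)[CH:2]=[O:5]>>C[C:4]1=[C:6](Cl)[CH2:3][O:5][C@@H:2](C(F)F)[CH2:1]1`. Two bonds form, C1-C2 and C3-O5, and C4-C6 rises to a double bond in the product, while C1-C4, C3-C6 and C2-O5 drop from double to single bonds. C6 itself forms no new bond. The varied group stands on the atom next to C3. In both members the transition state is exo, and the reacting atoms form a ring of six atoms.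

What would we have said from the structures alone? The forecaster reasoned that the methoxy group would raise the filled frontier orbital of the diene. The forecaster thought that chlorine would lower that orbital and leave the diene less nucleophilic. It expected extra electron density at C3 in the methoxy diene. The forecaster concluded that the methoxy member should have the lower barrier, and it guessed a figure for the gap.

Here the level is ωB97M-V/def2-TZVP//B3LYP-D3(BJ)/def2-SVP in the gas phase, energies are told in electronic energy and a barrier is measured from the separated molecules, save where something else is named. The blind forecast that the methoxy member would have the lower barrier does not hold: the barrier in electronic energy above the separated molecules at ωB97M-V/def2-TZVP//B3LYP-D3(BJ)/def2-SVP in the gas phase for the chloro member, 19.2 kcal/mol, is lower than that for the methoxy member, 21.4 kcal/mol. On the size of the gap, the blind forecast of 2.5 kcal/mol for the gap by which the methoxy member would lie below the other, both barriers taken in electronic energy above the separated molecules at ωB97M-V/def2-TZVP//B3LYP-D3(BJ)/def2-SVP in the gas phase, came out 4.7 kcal/mol too large. In the calculation, the barrier in electronic energy above the separated molecules at ωB97M-V/def2-TZVP//B3LYP-D3(BJ)/def2-SVP in the gas phase of the chloro member lies 2.2 kcal/mol below that of the methoxy member.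

Now we look at each transition state, one bond at a time. Charges are IAO charges and bond orders are Wiberg bond orders in the IAO basis, at B3LYP-D3(BJ)/def2-SVP. The varied group stands next to C3. The bond to take up now is C3-O5. C3-O5 at the transition state of the chloro member, 2.09 Å, is shorter than that bond at the transition state of the methoxy member, 2.17 Å. The other forming bond lies at the methyl end of the diene. C1-C2 at the transition state of the chloro member, 2.05 Å, is longer than that bond at the transition state of the methoxy member, 1.95 Å. We can read the methoxy saddle point by itself: at the transition state of the methoxy member, C3-O5 is less advanced than C1-C2. Along the path, the transition state of the chloro member is early, and the transition state of the methoxy member is central.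

Then the charges. At the two ends of the new carbon-carbon bond, the two members are about the same in the charge on C1 and the charge on C2, all at the transition state. Turning to the oxygen, the charge on O5 at the transition state of the chloro member, -0.44 e, is more positive than that at the transition state of the methoxy member, -0.47 e.

Where does the step end? The chloro member closes to `CC1=C(Cl)CO[C@@H](C(F)F)C1` and the methoxy member to `COC1=C(C)C[C@@H](C(F)F)OC1`, each with a six-membered ring. For these two products, the reaction energy in electronic energy between the separate, relaxed molecules of the two sides at ωB97M-V/def2-TZVP//B3LYP-D3(BJ)/def2-SVP in the gas phase for the chloro member, -36.0 kcal/mol, is lower than that for the methoxy member, -29.8 kcal/mol.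

We come back now to the carbon next to the varied group: the charge on C3 at the transition state of the methoxy member, -0.21 e, is more negative than that at the transition state of the chloro member, -0.15 e. Does the charge on C3 go along with the barrier in this pair?

In this pair the lower barrier in electronic energy above the separated molecules at ωB97M-V/def2-TZVP//B3LYP-D3(BJ)/def2-SVP in the gas phase goes with the less negative charge on C3 at the transition state.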